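Which bonds have to be made and broken in `C[S@@:7](=[O:6])[C:3]1(c2cccnc2)CC[CH2:5]1>>C[S:7][OH:6].c1cncc([C:3]2=[CH:5]CC2)c1`? H5-O6 forms, while H5-C5 and C3-S7 break.

As drawn, from left to right, this step is a sulfoxide syn elimination.

What is the reactant? It is one molecule, a sulfoxide, whose sulfur atom S7 bears a methyl group, the oxygen atom O6 and the carbon atom C3.

What sits at the two reacting carbons? C3 belongs to a four-membered carbon ring and carries no hydrogen: besides S7 and its two ring neighbours, it bears a pyridine ring, attached through a carbon meta to the nitrogen. C5 is one of those two ring neighbours, a methylene carbon that holds H5 and one further hydrogen.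

What is new in the products? One product is a small sulfenic acid, in which O6 now bears the former H5 and stays bonded to S7, the sulfur atom that still carries its methyl group; S7-O6 drops to a single bond. The other is a cyclobutene: C5-C3 rises to a double bond, C3 bears the pyridine ring, and C5 bears one hydrogen.

Both barriers start from the reactant at its lowest located minimum; B3LYP-D3(BJ)/def2-SVP, gas phase, is the level of geometries, harmonic frequencies and energies alike; in this class one molecule passes through the saddle point.

Zero-point energy is what a molecule's vibrations keep at absolute zero; a barrier takes in its change from starting point to saddle point.

For this step the calculation gives 22.4 kcal/mol in electronic energy and 18.4 kcal/mol with zero-point energy: its correction is -4.0 kcal/mol.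

Four in five of 127 counted steps of the class show a correction from -4.3 kcal/mol to -3.6 kcal/mol, median -3.9 kcal/mol; this step's correction lies inside that range.

With only the electronic barrier of a further step in hand: take off 3.9 kcal/mol, keep 0.4 kcal/mol as margin; at least four of five counted steps lay inside.

Applied here the rule yields 18.5 kcal/mol, the calculation 18.4 kcal/mol; that leaves 0.1 kcal/mol, which is inside the margin. B3LYP-D3(BJ)/def2-SVP puts this step's electronic barrier too low: on the same geometries ωB97M-V/def2-TZVP gives 37.4 kcal/mol.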